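`C[C:5]#[N+:7][CH2-:9].COc1cccc([C:6]#[C:4]C)c1>>COc1cccc([C:6]2=[C:4](C)[CH2:9][N:7]=[C:5]2C)c1`

`[CH:5]#[N+:7][CH2-:9].COc1cccc([C:6]#[C:4]C)c1>>COc1cccc([C:6]2=[C:4](C)[CH2:9][N:7]=[CH:5]2)c1`

Taken from left to right as drawn, each of the two reactions is a 1,3-dipolar cycloaddition of a nitrile ylide to an alkyne.

The one change between the two structures is the group on C5: a methyl group in the methyl member, a hydrogen atom in the hydrogen member. On the left-hand side of each reaction stand two molecules. The nitrile ylide has that group on C5, a triple bond from C5 to N7, and a single bond from N7 to the methylene end C9, with a formal positive charge on N7 and a formal negative charge on C9. The alkyne has a triple bond between C6 and C4, with a meta-methoxyphenyl group on C6 and a methyl group on C4. On the right-hand side stands one neutral molecule. It contains a five-membered ring with one nitrogen atom. The ring runs from C6 through C4, C9, N7 and C5 back to C6. For both members the right-hand side has two bonds that the left-hand side has not: C5-C6 and C9-C4. No pair of atoms bonded on the left-hand side is left unbonded on the right-hand side. C6-C4 is a double bond in the ring, and the carbon-nitrogen bond of the ylide is a double bond there too. On each side the changed group sits directly on C5, an atom that carries the new bond C5-C6 on the right-hand side.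

Lower means more negative or less positive, and a lower member is named only where the two differ by more than 1.0 kcal/mol; one definition serves both members: right-hand side less left-hand side, taken between the separate, relaxed molecules of the two sides; the reaction energies compared come from the single level B3LYP-D3(BJ)/def2-SVP, for the gas phase; the same structures, optimised at B3LYP-D3(BJ)/def2-SVP, are used for both kinds of energy, and the harmonic frequencies come from that level; in the free energies the temperature is 298.15 K and each molecule is an ideal gas at 1 atm; two molecules end as one in both reactions: translation and rotation are given up for vibration, a loss of entropy that the free energy counts and the electronic energy does not. Taken in electronic energy, the reaction energy is -90.0 kcal/mol in the methyl member's case and -89.3 kcal/mol in the hydrogen member's, 0.7 kcal/mol from each other: no lower member is named. In free energy the methyl member shows a reaction energy of -70.0 kcal/mol, the hydrogen member one of -68.8 kcal/mol: a difference of 1.2 kcal/mol, and the methyl member lies lower. Run the hydrogen member's reaction forwards and the methyl member's backwards, on paper: the energy of that exchange is the hydrogen member's reaction energy less the methyl member's. Between electronic energy and free energy the shifts in reaction energy are +20.0 kcal/mol for the methyl member, +20.5 kcal/mol for the hydrogen member; with its sign, the difference is +0.7 kcal/mol before and +1.2 kcal/mol after the change, 0.5 kcal/mol apart. Within the class (175 counted pairs from 187 reactions), by size, reaction energies shift by 19.3 kcal/mol in the median and differences change by 0.4 kcal/mol; eight in ten differences change by no more than 0.8 kcal/mol; for the 99 pairs that can be ranked in electronic energy, the ranking in free energy is the same in 82, reversed in none and too close to call in 17; the pairs counted for the class include this pair. On a further pair from this class, the difference in free energy can be put equal to the one in electronic energy, a rule that is off by 0.8 kcal/mol or less eight times out of ten; of the 99 ranked pairs the ranking survives in 82; single reaction energies are shifted at least twice as much, 19.3 kcal/mol against 0.4 kcal/mol in the median; agreement between the two settings is counted; the accuracy of the harmonic treatment is a separate matter. In this pair the difference changes by 0.5 kcal/mol, within the rule's 0.8 kcal/mol; in electronic energy no lower member can be named, while in free energy the methyl member lies lower.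

How often such an estimate holds was counted on some computed cases of the class; for further cases it may hold less often.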